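`O=[S:4]1(=O)[CH2:8][C:5](F)=[CH:9][C@@H:1]1c1ccccc1`

Same in both reactions: a five-membered ring with sulfur in it and a phenyl group on one ring carbon gives up sulfur dioxide and opens to a diene. Around the ring the atoms run S4, C8, C5, C9, C1, and the phenyl group stands on C1. The fluoro case in full is `O=[S:4]1(=O)[CH2:8][C:5](F)=[CH:9][C@@H:1]1c1ccccc1>>O=[S:4]=O.F[C:5](=[CH2:8])/[CH:9]=[CH:1]/c1ccccc1`. Both sulfur-carbon bonds go: C8-S4 breaks and C1-S4 breaks. Then C8-C5 rises to a double bond, C9-C1 rises to a double bond, and C5-C9 drops to a single bond.

One thing differs, the group on C5: fluoro in `O=[S:4]1(=O)[CH2:8][C:5](F)=[CH:9][C@@H:1]1c1ccccc1`, trifluoromethyl in `O=[S:4]1(=O)[CH2:8][C:5](C(F)(F)F)=[CH:9][C@H:1]1c1ccccc1`. C5 keeps its three neighbours throughout, but it stands in two of the bonds that shift between double and single. The group therefore sits on a reacting atom, and C5 is bonded directly to C8, one of the two carbons attached to S4.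

Open questions for later me: what does the swap do to the barrier? Which of the bonds at S4 answers to it, and does anything show up on C8, right beside the changed group?

Barrier now. For all that comes, energies are given in electronic energy at ωB97M-V/def2-TZVP//B3LYP-D3(BJ)/def2-SVP in the gas phase, unless something else is named, and a barrier is counted from the reactant at its lowest located minimum. Going from the fluoro member to the trifluoromethyl member raises the barrier in electronic energy above the reactant at its lowest located minimum at ωB97M-V/def2-TZVP//B3LYP-D3(BJ)/def2-SVP in the gas phase by 2.4 kcal/mol, from 28.0 kcal/mol to 30.4 kcal/mol. Set beside that, the barrier in electronic energy above the reactant at its lowest located minimum at B3LYP-D3(BJ)/def2-SVP in the gas phase for the trifluoromethyl member, 16.3 kcal/mol, is higher than that for the fluoro member, 14.6 kcal/mol.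

Now each transition state, taken bond by bond, beginning where the change was made. The bond orders are of Wiberg's kind, in the IAO basis and the charges are IAO charges, at B3LYP-D3(BJ)/def2-SVP. The group is on C5, and C8 is its neighbour. The bond to ask about next is C8-S4. How far has it come in each member, and what charges do C1 and S4 carry? The two members are about the same in the share of its change in bond order that C8-S4 has made, the charge on C1 and the charge on S4, all at the transition state.

Then the other sulfur bond, at the carbon with the phenyl group. In the calculation, the share of its change in bond order that C1-S4 has made at the transition state of the trifluoromethyl member, 66%, is larger than that at the transition state of the fluoro member, 60%. Inside each member, which of the two sulfur bonds has come further? At the transition state of the fluoro member, C8-S4 is less advanced than C1-S4, and C1-S4 is further along than C8-S4 at the transition state of the trifluoromethyl member. Along the path, the transition state is central in both members.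

Now the far end of the step, with sulfur dioxide and the diene as separate molecules. The reaction energy in electronic energy between the separate, relaxed molecules of the two sides at ωB97M-V/def2-TZVP//B3LYP-D3(BJ)/def2-SVP in the gas phase for the trifluoromethyl member, 14.4 kcal/mol, is higher than that for the fluoro member, 10.6 kcal/mol.

Back to C8, the neighbour of the changed group, and the charge it carries at the saddle point. The charge on C8 at the transition state of the fluoro member, -0.41 e, is more negative than that at the transition state of the trifluoromethyl member, -0.35 e.

Does the barrier go along with that charge in this pair?

In this pair the lower barrier in electronic energy above the reactant at its lowest located minimum at ωB97M-V/def2-TZVP//B3LYP-D3(BJ)/def2-SVP in the gas phase goes with the more negative charge on C8 at the transition state.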